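Which atoms make up the ring in which the bonds change in this reaction, and what does each of them carry?

The ring of atoms in which the bonds change has five members at the saddle point of this step, three of them from one molecule and two from the other: `CC[N+:3](=[CH2:7])[O-:1].COC(=O)[C:2]#[N:9]>>CC[N:3]1[CH2:7][N:9]=[C:2](C(=O)OC)[O:1]1`. The step drawn here, read from left to right, is a 1,3-dipolar cycloaddition of a nitrone to a nitrile.

Take the nitrone, the molecule on the left, as the place to start. Its three reacting atoms are C7, N3 and O1, joined in a chain with N3 in the middle. C7 is a methylene end, doubly bonded to N3. N3 carries the formal positive charge and an ethyl group. O1 is joined to N3 by a single bond, has no other neighbour and carries the formal negative charge.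

The nitrile supplies the other two reacting atoms, C2 and N9, joined by a triple bond in the cyano group. N9 is the terminal atom and has no other neighbour. C2 bears a methyl ester group, attached through its carbonyl carbon.

Now read the labels across the arrow, which pair the two ends of the chain with the two atoms of the nitrile. The methylene end bonds to the nitrile nitrogen: C7-N9 forms. The oxygen bonds to the nitrile carbon: O1-C2 forms. These are the two new bonds, and no bond breaks in this step. C7-N3 drops to a single bond. N9-C2 drops to a double bond. N3-O1 is drawn as a single bond on both sides of the arrow.

What is new on the right is a five-membered ring, in which O1 links N3 to C2 and C7 is a methylene group between N3 and N9. The formal charges on N3 and O1 are gone, N3 bears its ethyl group, and C2 bears the ester group and a double bond to N9.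

In this class two molecules meet at the saddle point; level, geometries and harmonic frequencies: B3LYP-D3(BJ)/def2-SVP; ideal gases, 298.15 K, 1 atm each; barriers count from the separated molecules. From electronic to Gibbs free energy a barrier adds three changes: zero-point energy, thermal enthalpy, and entropy times minus the temperature. This reaction's barrier: 5.0 kcal/mol in electronic energy, 19.4 kcal/mol in free energy; the correction is +14.4 kcal/mol. Two molecules become one unit at the saddle point, so free motion turns into vibration: the entropy term alone comes to +13.4 kcal/mol. 49 reactions of the class are counted: their median correction is +14.1 kcal/mol, and four of five run from +13.5 kcal/mol to +14.8 kcal/mol; here it lies inside that range. Among these reactions a correction of +14.1 kcal/mol brought the electronic barrier to the one in free energy, within a margin of 0.7 kcal/mol, in at least four cases in five. This reaction's own sum, 19.1 kcal/mol, misses the computed 19.4 kcal/mol by 0.3 kcal/mol: inside the margin.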